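Which groups sit at the reacting atoms? In `C[C@H:4]1[C:9](c2cccc(C#N)c2)=[CH:8][CH2:2][S:7]1(=O)=O` the sulfur S7 carries two oxygens and closes a five-membered ring through C4 and C2. C4 bears a methyl group and C2 is a plain methylene. C9, the ring neighbour of C4, bears a meta-cyanophenyl group and is double-bonded to C8.

What does the step ask of these atoms? The reaction as drawn is `C[C@H:4]1[C:9](c2cccc(C#N)c2)=[CH:8][CH2:2][S:7]1(=O)=O>>C/[CH:4]=[C:9](/c1cccc(C#N)c1)[CH:8]=[CH2:2].O=[S:7]=O`. C4-S7 breaks and C2-S7 breaks, so two bonds are lost and the sulfur leaves with its oxygens. C4-C9 rises to a double bond, C8-C2 rises to a double bond, and C9-C8 drops to a single bond. As drawn, from left to right, this step is a cheletropic loss of sulfur dioxide from a 3-sulfolene to a diene.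

How high should the barrier be? The forecaster pictured both carbon-sulfur bonds breaking in one motion. The forecaster judged those bonds to be weak and polarized. The forecaster reasoned that the methyl group on C4 would stabilize the partial radical or allylic character developing at that end, and that the aryl ring on C9 would lower the transition state through conjugation with the emerging diene. The meta cyano group was thought to exert only a mild inductive effect from its remote position. The forecaster concluded that the barrier would lie below that of the unsubstituted ring.

And the balance of the step? The forecaster reasoned that two bonds to sulfur would be traded for a conjugated, aryl-substituted diene and a stable small molecule. It expected the extra conjugation to leave the products slightly below the reactant in electronic energy.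

Now the energies. Barriers are counted from the minimum at the reactant end of the path; unless something else is named they are given in electronic energy, in the gas phase, at ωB97M-V/def2-TZVP//B3LYP-D3(BJ)/def2-SVP.

How high is the saddle point? The calculation gives a 36.9 kcal/mol barrier in electronic energy above the minimum at the reactant end of the path at ωB97M-V/def2-TZVP//B3LYP-D3(BJ)/def2-SVP in the gas phase. The blind forecast of 32.0 kcal/mol for the barrier in electronic energy above the minimum at the reactant end of the path at ωB97M-V/def2-TZVP//B3LYP-D3(BJ)/def2-SVP in the gas phase came out 4.9 kcal/mol too low.

What becomes of the barrier as the kind of energy changes? With zero-point energy there stands a 34.7 kcal/mol barrier in electronic energy with zero-point energy above the minimum at the reactant end of the path at ωB97M-V/def2-TZVP//B3LYP-D3(BJ)/def2-SVP in the gas phase. The enthalpy brings a 35.1 kcal/mol barrier in enthalpy above the minimum at the reactant end of the path at ωB97M-V/def2-TZVP//B3LYP-D3(BJ)/def2-SVP in the gas phase. The harmonic treatment of the free energy brings a 34.0 kcal/mol barrier in free energy (harmonic, 1 atm) above the minimum at the reactant end of the path at ωB97M-V/def2-TZVP//B3LYP-D3(BJ)/def2-SVP in the gas phase. Treating the low modes after Grimme yields a 34.1 kcal/mol barrier in free energy (low modes after Grimme, 1 atm) above the minimum at the reactant end of the path at ωB97M-V/def2-TZVP//B3LYP-D3(BJ)/def2-SVP in the gas phase.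

One choice remains, the standard state. The standard state of a free energy names the pressure or concentration at which each species is taken to be present, and for a dissolved species that is a fixed concentration. On a concentration basis the harmonic treatment yields a 34.0 kcal/mol barrier in free energy (harmonic, 1 M) above the minimum at the reactant end of the path at ωB97M-V/def2-TZVP//B3LYP-D3(BJ)/def2-SVP in the gas phase. With the low modes after Grimme, that basis yields a 34.1 kcal/mol barrier in free energy (low modes after Grimme, 1 M) above the minimum at the reactant end of the path at ωB97M-V/def2-TZVP//B3LYP-D3(BJ)/def2-SVP in the gas phase.

Where does the step lead? The step ends at a reaction energy of 14.4 kcal/mol in electronic energy between the minima at the two ends of the path at ωB97M-V/def2-TZVP//B3LYP-D3(BJ)/def2-SVP in the gas phase. The blind forecast of -3.0 kcal/mol for the reaction energy in electronic energy between the minima at the two ends of the path at ωB97M-V/def2-TZVP//B3LYP-D3(BJ)/def2-SVP in the gas phase came out 17.4 kcal/mol too low. The calculation also has a reaction energy of 2.5 kcal/mol in electronic energy between the minima at the two ends of the path at B3LYP-D3(BJ)/def2-SVP in the gas phase.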